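The forecaster saw the drawn structures, the bonds that change, the level and the medium. The forecaster saw no energy, no length and no bond order. The step as drawn is `CC[C:7]#[N+:5][CH2-:1].FC(F)(F)[CH:9]=[CH2:6]>>CC[C:7]1=[N:5][CH2:1][CH2:6][C@@H:9]1C(F)(F)F`. The step drawn here, read from left to right, is a 1,3-dipolar cycloaddition of a nitrile ylide to an alkene. Partner A is `[CH2-:1][N+:5]#[C:7]CC`, which bears C1, N5 and C7, and partner B is `[CH2:6]=[CH:9]C(F)(F)F`, which bears C6 and C9.

The drawing settles the connections. C1 is a methylene end with a formal negative charge, N5 carries a formal positive charge, and C7 bears the ethyl group. In partner B the trifluoromethyl group stands on C9, and C6 is the unsubstituted end of the double bond. Two bonds form, C7-C9 and C1-C6. The product holds a five-membered ring with a carbon-nitrogen double bond.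

How high should the barrier be? From the structures one would expect a strongly nucleophilic dipole to meet an electron-poor alkene. The trifluoromethyl group on C9 was expected to polarise the double bond and leave C6 the more electrophilic end. The forecaster reasoned that the electronic part of the barrier would be small for such a pair. The forecaster reasoned that the free-energy barrier would come chiefly from the entropic cost of bringing two molecules together.

What should the transition state look like? The forecaster reasoned that the step would be strongly exothermic, with two sigma bonds and a cyclic imine forming. It concluded that the transition state would be early, with both forming bonds still long.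

And the two lengths? The forecaster took C1 for the nucleophilic carbon, probably mistakenly, since in a simple nitrile ylide that is usually the nitrile carbon, here C7, and reasoned that C1 would form its bond ahead of C7. It thought that the ethyl group on C7 would reinforce that difference. C1-C6 was expected to be the shorter of the two forming bonds at the transition state, and C7-C9 was expected to be the longer.

What do the frontier orbitals of the separate partners look like? The calculation places the HOMO of partner A at -5.3 eV at B3LYP-D3(BJ)/def2-SVP and the LUMO of partner A at -0.1 eV at B3LYP-D3(BJ)/def2-SVP. Beside them stand the HOMO of partner B at -8.4 eV at B3LYP-D3(BJ)/def2-SVP and the LUMO of partner B at -0.9 eV at B3LYP-D3(BJ)/def2-SVP. Across the pair, the gap from the HOMO of partner A to the LUMO of partner B at B3LYP-D3(BJ)/def2-SVP, 4.4 eV, is smaller than the gap from the HOMO of partner B to the LUMO of partner A at B3LYP-D3(BJ)/def2-SVP, 8.3 eV.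

Where do the two forming bonds stand at the transition state? The optimised structure has C7-C9 measuring 2.50 Å at the transition state. The forecast of 2.55 Å for C7-C9 proved 0.05 Å too long, which counts as a hit. The other forming bond comes in with C1-C6 measuring 2.54 Å. The forecast of 2.25 Å for C1-C6 proved 0.29 Å too short. The path ends with C7-C9 measuring 1.54 Å at the product end of the path and C1-C6 measuring 1.55 Å.

By bond order is meant the Wiberg bond order in the IAO basis, by charge the IAO charge, at B3LYP-D3(BJ)/def2-SVP. For the forming bonds the calculation has a bond order of 0.18 for C7-C9 at the transition state and a bond order of 0.22 for C1-C6. Inside the partners stand a bond order of 1.71 for C9-C6 and a bond order of 1.45 for C1-N5. C7-C9 stands at 18% of its change in bond order, and C1-C6 stands at 22% of its change in bond order. At the transition state, C1-C6 and C7-C9 are about equally far along. The two forming bonds have made 20% of their change in bond order on average at the transition state.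

Now the look of the saddle point as a whole. The blind forecast that the transition state would be early holds: this is an early transition state.

What does it cost to bring the partners into that shape? Unless something else is named, an energy here is a free energy (low modes after Grimme, 1 M) at ωB97M-V/def2-TZVP on geometries from B3LYP-D3(BJ)/def2-SVP in the gas phase and a barrier is counted from the separated molecules. The electronic distortion energy of partner A at B3LYP-D3(BJ)/def2-SVP in the gas phase, 7.9 kcal/mol, is larger than that of partner B, 3.9 kcal/mol. Set against that stands an electronic interaction energy of -15.1 kcal/mol between the two distorted partners at the transition state at B3LYP-D3(BJ)/def2-SVP in the gas phase. For the step as a whole there is a reaction energy of -62.6 kcal/mol at ωB97M-V/def2-TZVP//B3LYP-D3(BJ)/def2-SVP in the gas phase, in free energy (low modes after Grimme, 1 M), between the separate, relaxed molecules of the two sides.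

That leaves the height of the pass. The barrier in free energy (low modes after Grimme, 1 M) above the separated molecules in the gas phase, always with the saddle point and the minima on both sides as optimised at B3LYP-D3(BJ)/def2-SVP, comes to 8.9 kcal/mol at B3LYP-D3(BJ)/def2-SVP, 10.6 kcal/mol at M06-2X/6-311+G(d,p), 12.1 kcal/mol at ωB97X-D/6-311+G(d,p), 10.9 kcal/mol at ωB97X-D/def2-SVP and 12.1 kcal/mol at ωB97M-V/def2-TZVP. The blind forecast of 16.0 kcal/mol for the barrier in free energy (low modes after Grimme, 1 M) above the separated molecules at ωB97M-V/def2-TZVP//B3LYP-D3(BJ)/def2-SVP in the gas phase proved 3.9 kcal/mol too high.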